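`C/[CH:1]=[CH:3]\c1cc(F)cc(F)c1.C[C:6](=[O:8])[O:5][OH:10]>>C[C@@H:1]1[C@H:3](c2cc(F)cc(F)c2)[O:10]1.C[C:6]([OH:8])=[O:5]`

`C[Si](C)(C)/[CH:3]=[CH:1]\C.C[C:6](=[O:8])[O:5][OH:10]>>C[Si](C)(C)[C@H:3]1[C@@H:1](C)[O:10]1.C[C:6]([OH:8])=[O:5]`

Each of the two reactions drawn here, read from left to right, is an epoxidation of an alkene by a peracid (the Prilezhaev reaction).

The two alkenes differ in one group: the 3,5-difluorophenyl member carries a 3,5-difluorophenyl ring on C3, and the trimethylsilyl member carries a trimethylsilyl group there. In each alkene, a double bond joins C1 and C3, C1 bears a methyl group and a hydrogen, and C3 bears a hydrogen beside the varied group. The aryl group is bonded to C3 through a ring carbon, and its ring holds two fluorine atoms. The trimethylsilyl group is bonded to C3 through silicon, which holds three methyl groups. The oxidant in both members is peracetic acid: C6 bears a methyl group and the carbonyl oxygen O8, and O5 links C6 to O10, which carries H10. Three bonds form and two break: C1-O10, C3-O10 and H10-O8 form, while O10-O5 and O10-H10 break. C1-C3 and C6-O8 each drop to a single bond, and O5-C6 rises to a double bond. The varied group therefore stands directly on C3, an atom that gains a bond. Each reaction gives an epoxide and acetic acid. The epoxide is a three-membered ring of two carbons and one oxygen. The oxygen of that ring is O10, and the acid carries the former H10 on O8.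

The numbers compared are barriers at B3LYP-D3(BJ)/def2-SVP in the gas phase; both kinds of energy rest on the geometries computed at B3LYP-D3(BJ)/def2-SVP, and the harmonic frequencies are computed there too; the zero of both barriers is the separated molecules; no lower barrier is named where the two lie within 1.0 kcal/mol; 298.15 K and 1 atm, ideal gas, are the conditions of the free energies; at the saddle point the two molecules move as one: of two molecules' translation and rotation only one molecule's is left, and the free energy counts that loss where the electronic energy does not. The barriers in electronic energy are 11.7 kcal/mol for the 3,5-difluorophenyl member and 8.6 kcal/mol for the trimethylsilyl member; between the two lies a gap of 3.1 kcal/mol, the trimethylsilyl member being the lower. In free energy the calculation gives 22.7 kcal/mol for the 3,5-difluorophenyl member and 20.6 kcal/mol for the trimethylsilyl member; the trimethylsilyl member's is the lower by 2.1 kcal/mol. From electronic energy to free energy the 3,5-difluorophenyl member's barrier moves by +11.0 kcal/mol and the trimethylsilyl member's by +12.0 kcal/mol; the gap, the trimethylsilyl member's barrier less the 3,5-difluorophenyl member's, goes from -3.1 kcal/mol to -2.1 kcal/mol: a move of 1.0 kcal/mol. Across 551 counted pairs of 404 reactions in this class, a barrier's move has a median size of 10.9 kcal/mol, a gap's move one of 0.3 kcal/mol, and eight of ten gaps move by no more than 0.8 kcal/mol; among the 390 pairs with a called gap in electronic energy the order is the same in free energy for 361, the other way round for none and too close to call for 29; this pair is among those counted. When a further pair of the class is taken up, what the gap is in electronic energy serves as the estimate in free energy, and 0.8 kcal/mol is what eight of ten keep within; a barrier by itself moves by 10.9 kcal/mol in the median, at least twice as far as a gap (0.3 kcal/mol); what is counted is how the change of the kind of energy carries through a pair, not the error of the harmonic treatment. For this pair the gap's move is 1.0 kcal/mol: beyond the 0.8 kcal/mol of eight in ten; the pair's order holds: the trimethylsilyl member has the lower barrier in electronic energy and in free energy.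

How often such an estimate holds was counted on some computed cases of the class; for further cases it may hold less often.

B3LYP-D3(BJ)/def2-SVP puts the electronic barriers too low. On the same geometries ωB97M-V/def2-TZVP gives electronic barriers of 24.5 kcal/mol for the 3,5-difluorophenyl member and 21.8 kcal/mol for the trimethylsilyl member, though it may overshoot there.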